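Bonds to make and break, by label, for `O=[C:7]=[CH:6]Cl.COC(C[CH:4]=[O:3])OC>>COC(C[C@@H:4]1[C@@H:6](Cl)[C:7](=O)[O:3]1)OC`: C6-C4 forms, C7-O3 forms, and the list of breaks is empty. The step drawn here, read from left to right, is a [2+2] cycloaddition of a ketene with a carbonyl compound to a beta-lactone.

The ketene partner is `O=[C:7]=[CH:6]Cl`, chloroketene: C7 is the central ketene carbon, double-bonded to its own oxygen and to C6, and C6 carries one chlorine and one hydrogen. The carbonyl partner is `COC(C[CH:4]=[O:3])OC`, an aldehyde: C4 is the carbonyl carbon, double-bonded to O3, with one hydrogen and a methylene group that leads on to an acetal carbon bearing two methoxy groups and one hydrogen. On the product side stands `COC(C[C@@H:4]1[C@@H:6](Cl)[C:7](=O)[O:3]1)OC`, one molecule with a four-membered ring. The ring atoms are C4, C6, C7 and O3. C6-C7 drops to a single bond. C4-O3 drops to a single bond too. C7 is now the lactone carbonyl carbon, bonded to O3, C6 and its outer oxygen. C6 has C4, C7, chlorine and hydrogen around it. C4 has O3, C6, hydrogen and the methylene side chain. Both C4 and C6 are drawn as stereocentres, each with a set configuration.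

Each reaction energy is taken between the separate, relaxed molecules of the two sides; the energies are electronic, in the gas phase; both levels are run on one set of geometries, from B3LYP-D3(BJ)/def2-SVP. This step's reaction energy reads -38.5 kcal/mol at M06-2X/def2-TZVP and -40.0 kcal/mol at ωB97M-V/def2-TZVP; the shift is -1.5 kcal/mol. Among the 383 steps counted for this class, the shift has a median of -1.7 kcal/mol, eight of ten from -2.2 kcal/mol to -1.2 kcal/mol; this step is among those counted and lies inside that span. As to a further step of the class, the reaction energy at ωB97M-V/def2-TZVP is estimated as the one at M06-2X/def2-TZVP less 1.7 kcal/mol; 0.5 kcal/mol is the margin, that span's farthest reach from its median; what the margin covers is the shift's spread among the counted steps, not the error of either level. On this step: -38.5 kcal/mol less 1.7 kcal/mol gives -40.2 kcal/mol; the calculation at ωB97M-V/def2-TZVP has -40.0 kcal/mol, 0.2 kcal/mol away, inside the margin.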